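`FC(F)[C:7]#[N+:2][N-:9]c1ccccc1.FC(F)(F)[N:4]=[CH2:3]`

Five atoms make the ring I watch: C7, N2, N9, C3 and N4. I draw the difluoromethyl member: `FC(F)[C:7]#[N+:2][N-:9]c1ccccc1.FC(F)(F)[N:4]=[CH2:3]>>FC(F)[C:7]1=[N:2][N:9](c2ccccc2)[CH2:3][N:4]1C(F)(F)F`. C7 carries the difluoromethyl group and stands at one end of a triple bond to N2. N2 is joined to N9, and N9 carries the phenyl ring. The partner is `[CH2:3]=[N:4]C(F)(F)F`, with a double bond between N4 and C3 and a trifluoromethyl group on N4. Two bonds form: C7-N4 and N9-C3. N4-C3 drops to a single bond, and C7-N2 drops to a double bond. The product `FC(F)C1=NN(c2ccccc2)CN1C(F)(F)F` holds a ring of five atoms.

Now the one change. The second member starts from `[C:7](#[N+:2][N-:9]c1ccccc1)C1CC1`, with a cyclopropyl group on C7 in place of the difluoromethyl group. The partner stays the same. The changed group sits directly on an atom that gains a bond: C7 is one end of the new bond C7-N4. N2 stands between C7 and N9, and N9 is one end of the other new bond, N9-C3.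

I have my questions. What does the swap do to the barrier? How do the two new bonds stand at the transition state? Where does the step end?

Energies come next, with one convention: unless the sentence names something else, read every energy as electronic energy at ωB97M-V/def2-TZVP on geometries from B3LYP-D3(BJ)/def2-SVP in the gas phase and every barrier as measured from the separated molecules. With the swap on C7, from the difluoromethyl member to the cyclopropyl member the barrier in electronic energy above the separated molecules at ωB97M-V/def2-TZVP//B3LYP-D3(BJ)/def2-SVP in the gas phase goes down by 5.4 kcal/mol, from 1.9 kcal/mol to -3.5 kcal/mol.

I turn to the transition states, one member against the other. The changed group stands on C7. The bond to ask about now is C7-N4. How long is it in each member? C7-N4 at the transition state of the difluoromethyl member, 2.23 Å, is shorter than that bond at the transition state of the cyclopropyl member, 2.32 Å. Then the other new bond, N9-C3. How long is that one? N9-C3 at the transition state of the difluoromethyl member, 2.31 Å, is longer than that bond at the transition state of the cyclopropyl member, 2.19 Å. Inside each member I set the two bonds side by side. N9-C3 at the transition state of the difluoromethyl member, 2.31 Å, is longer than C7-N4, 2.23 Å. C7-N4 at the transition state of the cyclopropyl member, 2.32 Å, is longer than N9-C3, 2.19 Å.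

Lengths are one measure, and bond orders are another. The bond orders are of Wiberg's kind, in the IAO basis, at B3LYP-D3(BJ)/def2-SVP. How far has each new bond come in the difluoromethyl member? At the transition state of the difluoromethyl member, N9-C3 and C7-N4 are about equally far along. What share of the change have the two bonds made in each member? The mean share of their change in bond order that the two forming bonds have made at the transition state of the difluoromethyl member, 21%, and that at the transition state of the cyclopropyl member, 24%, are about the same. How evenly do they change? The synchronicity at the transition state of the cyclopropyl member, 0.75, is smaller than that at the transition state of the difluoromethyl member, 0.96. Where on the path do these saddle points stand? The transition state is early in both members.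

Now the end of the step. The second product is `FC(F)(F)N1CN(c2ccccc2)N=C1C1CC1`, with the same ring of five atoms. The reaction energy in electronic energy between the separate, relaxed molecules of the two sides at ωB97M-V/def2-TZVP//B3LYP-D3(BJ)/def2-SVP in the gas phase for the difluoromethyl member, -65.3 kcal/mol, and that for the cyclopropyl member, -65.0 kcal/mol, are about the same.

One more pair of barriers belongs here. The barrier in electronic energy above the separated molecules at B3LYP-D3(BJ)/def2-SVP in the gas phase for the difluoromethyl member, -2.0 kcal/mol, is higher than that for the cyclopropyl member, -6.2 kcal/mol.

Does the barrier go along with the N9-C3 distance at the transition state?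

In this pair the lower barrier in electronic energy above the separated molecules at ωB97M-V/def2-TZVP//B3LYP-D3(BJ)/def2-SVP in the gas phase goes with the shorter N9-C3 distance at the transition state.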